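What does exchanging one group on a nitrogen atom do to the barrier and to the transition state of an allyl shift from boron to carbon? The dimethoxymethyl member reacts as `COC(OC)[N+:2]([B-:3](F)(F)[CH2:7][CH:9]=[CH2:8])=[CH2:4]>>COC(OC)[N:2]([B:3](F)F)[CH2:4][CH2:8][CH:9]=[CH2:7]`. Its reactant carries on B3 two fluorine atoms and the three-carbon chain C7, C9, C8, while N2 is doubly bonded to the methylene carbon C4. C8-C4 forms and C7-B3 breaks in the same step; C9-C7 rises to a double bond, and C8-C9 and N2-C4 each drop to a single bond. The six atoms N2, B3, C7, C9, C8 and C4 make up the ring in which these changes run. The (methoxycarbonyl)methyl member differs from this one in the group on N2 alone. That group stands on a ring atom: N2 makes and breaks no bond as drawn, and its neighbours C4 and B3 are the atoms where the new bond arrives and the old one departs. How high is the barrier in each member? What happens at C4 and at B3, the two neighbours of the changed position?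

The setting, unless another is named: electronic energy, ωB97M-V/def2-TZVP//B3LYP-D3(BJ)/def2-SVP, the gas phase, with a barrier measured from the reactant at its lowest located minimum. In the calculation, from the (methoxycarbonyl)methyl member to the dimethoxymethyl member the barrier in electronic energy above the reactant at its lowest located minimum at ωB97M-V/def2-TZVP//B3LYP-D3(BJ)/def2-SVP in the gas phase goes down by 1.6 kcal/mol, from 7.1 kcal/mol to 5.5 kcal/mol.

Next come the transition states. The transition state is early in both members. C4 takes the new bond, and its distance to C8 is the next question. At the forming bond, C8-C4 at the transition state of the (methoxycarbonyl)methyl member, 2.12 Å, is shorter than that bond at the transition state of the dimethoxymethyl member, 2.21 Å. The other neighbour, B3, is where C7 departs. At the breaking bond, C7-B3 at the transition state of the dimethoxymethyl member, 1.74 Å, is shorter than that bond at the transition state of the (methoxycarbonyl)methyl member, 1.79 Å. The bond orders are of Wiberg's kind, in the IAO basis, at B3LYP-D3(BJ)/def2-SVP. How far have the two bonds come on the way from reactant to product? In these terms, the mean share of their change in bond order that the two forming and breaking bonds have made at the transition state of the dimethoxymethyl member, 25%, is smaller than that at the transition state of the (methoxycarbonyl)methyl member, 33%. How evenly do they change? The calculation finds that the synchronicity at the transition state of the (methoxycarbonyl)methyl member, 0.81, and that at the transition state of the dimethoxymethyl member, 0.76, are about the same.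

Where does the step end? In the product `[CH2:7]=[CH:9][CH2:8][CH2:4][N:2]([B:3](F)F)C(OC)OC`, C4 is bonded to C8, B3 keeps its two fluorine atoms and N2, and C7 is the methylene end of a double bond to C9. For the whole step, the reaction energy in electronic energy between the reactant and the product, each at its lowest located minimum at ωB97M-V/def2-TZVP//B3LYP-D3(BJ)/def2-SVP in the gas phase for the (methoxycarbonyl)methyl member, -27.0 kcal/mol, is higher than that for the dimethoxymethyl member, -28.2 kcal/mol.

Does the C8-C4 distance at the transition state go along with the barrier here?

In this pair the lower barrier in electronic energy above the reactant at its lowest located minimum at ωB97M-V/def2-TZVP//B3LYP-D3(BJ)/def2-SVP in the gas phase goes with the longer C8-C4 distance at the transition state.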